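Next to each moving bond sit the groups that must pass one another, and the drawings name them. `O=C(Cn1c(-c2ccccc2)[cH:5][c:6]([c:4]1-[c:2]1occc1)-[c:3]1[cH:7]ccc2ccc[cH:8][c:1]12)O`, case A, carries a naphthalene unit on a carbon of a pyrrole ring, with a furan ring on the neighbouring pyrrole carbon. `OC(=O)c1cnc(CCCC)n1Cc1c2[c:18]([cH:13]cc1)[n:14](-[c:11]1[cH:10]ccc[c:17]1-[c:16]1n[nH]n[n:20]1)[cH:19]c2`, case B, carries a benzene ring on the nitrogen of an indole, with a tetrazole ring on the neighbouring benzene carbon. Each shows a rotation about the bond between two aromatic rings, through the plane. Alike at the moving part, each bond joins a five-membered ring to a six-membered ring, and each has a fused ring on one side, an aryl group on the other, and a hydrogen-bearing ring carbon opposite each of these on the same ring. They differ at the bond itself: C3-C6 joins carbon to carbon, whereas N14-C11 joins nitrogen to carbon. They differ in placement too, with the fused ring on the six-membered side in case A and on the five-membered side in case B, and the aryl group on the other ring in each. Behind the structures and energies stands OrbMol v2, a neural network potential. Take case A first, reading its edges from the drawing. Next to the axis of case A, C4 bears an aryl ring, C5 bears a hydrogen, C1 belongs to a fused ring and C7 bears a hydrogen. Going through the plane brings C1 of case A past C5 and C7 past C4. On the edge where C1 of case A faces C5, the closest contact at the top of the barrier is H8···H5 at 1.69 Å. In the starting form the twist of one ring against the other of case A is about 65°, at the top of the barrier 3°, in the final form about 55°. C4-C2 of case A turns as well on the way. Counting starts at the starting form, in gas-phase electronic energy. The passage takes a climb of 11.1 kcal/mol to the saddle point for case A. A single starting conformer stands behind each barrier. The second minimum of case A sits 1.6 kcal/mol above the first. The potential imitates ωB97M-V with def2-TZVPD. Case B is read the same way, edge by edge, with the indole nitrogen as the pivot. Around N14-C11 of case B, C18 belongs to a fused ring, C19 bears a hydrogen, C17 bears an aryl ring and C10 bears a hydrogen. Going through the plane brings C18 of case B past C10 and C19 past C17. Where C18 of case B passes C10, H13···H10 closes to 1.65 Å at the top of the barrier. At the top of the barrier, where C19 of case B meets C17, H19···C16 is down to 2.14 Å. In the starting form the angle between the two ring planes of case B is about 65°, at the top of the barrier 1°, in the final form about 65°. N14-C11 of case B is 1.42 Å at all three points. The group joined through C17-C16 of case B turns as well. Against a barrier of 16.3 kcal/mol for case B stands a barrier of 15.0 kcal/mol for the way back of case B. The second minimum of case B sits 1.3 kcal/mol above the first. Each molecule has one computed saddle point here, and more may exist. Set side by side, the two saddle points give one comparison. From case A to case B the barrier goes up by 5.2 kcal/mol. Away from the moving bond, the pyrrole of case A carries a phenyl ring and an acetic acid arm on its nitrogen, while the indole of case B carries a methylene link to an imidazole ring bearing a butyl chain and a carboxylic acid. The molecules differ in more than the groups beside the axis.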